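`C/[CH:7]=[CH:2]/[CH:5]=[CH2:8].Fc1cc(F)cc([CH:3]=[O:9])c1`

In the diene `C/[CH:7]=[CH:2]/[CH:5]=[CH2:8]`, C7 carries a methyl group and is double-bonded to C2, C2 is joined to C5, and C5 is double-bonded to the methylene end C8. The carbonyl carbon C3 of the aldehyde `Fc1cc(F)cc([CH:3]=[O:9])c1` bears a hydrogen and a phenyl ring, and that ring carries two fluorine atoms, each one ring carbon removed from the ring carbon that holds C3. O9 is bonded to C3 alone, and C8 bears nothing but hydrogen. The reaction as drawn is `C/[CH:7]=[CH:2]/[CH:5]=[CH2:8].Fc1cc(F)cc([CH:3]=[O:9])c1>>C[C@@H:7]1[CH:2]=[CH:5][CH2:8][O:9][C@H:3]1c1cc(F)cc(F)c1`. Two bonds form, C7-C3 and C8-O9, and the atoms C7, C2, C5, C8, O9 and C3 close into one six-membered ring, giving `C[C@@H:7]1[CH:2]=[CH:5][CH2:8][O:9][C@H:3]1c1cc(F)cc(F)c1`. In that ring C3-O9, C7-C2 and C5-C8 are drawn as single bonds, and C2-C5 is drawn as a double bond. C7 ends up next to C3, so the group on C7 stands on the ring carbon beside the one that holds the phenyl ring.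

All four members share this aldehyde and differ in the group on C7 alone: methyl in the diene above, fluoro in `[CH2:8]=[CH:5]/[CH:2]=[CH:7]/F`, acetyl in `[CH2:8]=[CH:5]/[CH:2]=[CH:7]/C(C)=O` and methylthio in `[CH2:8]=[CH:5]/[CH:2]=[CH:7]/SC`. Grouped by the atom bound to C7, the methyl and acetyl members attach through carbon, the fluoro member through fluorine and the methylthio member through sulfur. The acetyl group alone brings a second carbonyl into the molecule, and the transition state of that member is s-cis: the non-reacting carbonyl group on C7 has its oxygen on the same side of its bond to C7 as the double bond C7-C2.

From the structures one would expect the diene to supply the electrons and the aldehyde to accept them. The two ring fluorines should make the carbonyl partner electron-poor. The forecaster reasoned that anything raising the electron density at C7 would lower the barrier, and that anything pulling density out of the diene would raise it. The forecaster expected that the methylthio member would have the lowest barrier, because the sulfur lone pair should donate into the diene and, the forecaster mistakenly thought, place a large coefficient on C7; such a donor in fact puts the larger HOMO coefficient on the far end, C8. The methyl group should be a weak donor, so the methyl member would come next. Fluorine was thought to pull both ways: its lone pair should donate, but its inductive pull should remove density from C7. The fluoro member would then stand above the methyl member and below the acetyl member. The acetyl group should draw density away from C7, so the acetyl member should have the highest barrier.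

Throughout, the level is ωB97M-V/def2-TZVP//B3LYP-D3(BJ)/def2-SVP in the gas phase, the energies are given in electronic energy and a barrier is counted from the separated molecules, unless something else is named. Each member's transition state is the exo one; the endo paths are not compared here. On the barriers themselves, the blind forecast that the barriers would rise in the order the methylthio member, the methyl member, the fluoro member and the acetyl member does not hold: in rising order of the barrier in electronic energy above the separated molecules at ωB97M-V/def2-TZVP//B3LYP-D3(BJ)/def2-SVP in the gas phase: the acetyl member, 23.6 kcal/mol; the methylthio member, 25.0 kcal/mol; the fluoro member, 26.6 kcal/mol, and the methyl member, 26.6 kcal/mol, about the same. The computed spread is a range of 3.0 kcal/mol between the lowest and the highest value of the barrier in electronic energy above the separated molecules at ωB97M-V/def2-TZVP//B3LYP-D3(BJ)/def2-SVP in the gas phase in the series. Beside it stands a range of 3.0 kcal/mol between the lowest and the highest value of the barrier in electronic energy above the separated molecules at B3LYP-D3(BJ)/def2-SVP in the gas phase in the series.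

Now the reaction energies. The calculation gives a reaction energy for the fluoro member of -25.8 kcal/mol in electronic energy between the separate, relaxed molecules of the two sides at ωB97M-V/def2-TZVP//B3LYP-D3(BJ)/def2-SVP in the gas phase. Next comes a reaction energy for the methyl member of -24.4 kcal/mol in electronic energy between the separate, relaxed molecules of the two sides at ωB97M-V/def2-TZVP//B3LYP-D3(BJ)/def2-SVP in the gas phase. After that stands a reaction energy for the methylthio member of -23.5 kcal/mol in electronic energy between the separate, relaxed molecules of the two sides at ωB97M-V/def2-TZVP//B3LYP-D3(BJ)/def2-SVP in the gas phase. The computed set also holds a reaction energy for the acetyl member of -22.5 kcal/mol in electronic energy between the separate, relaxed molecules of the two sides at ωB97M-V/def2-TZVP//B3LYP-D3(BJ)/def2-SVP in the gas phase. Does the reaction energy go along with the barrier here?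

Among the four members, in every pair that differs in both, the lower barrier in electronic energy above the separated molecules at ωB97M-V/def2-TZVP//B3LYP-D3(BJ)/def2-SVP in the gas phase goes with the higher reaction energy between the separate, relaxed molecules of the two sides; in two further pairs the barrier differs though the reaction energy does not.

Now the distances in the optimised structures. For the carbon-carbon bond being made, in rising order of the length of C7-C3 at the transition state: the fluoro member, 2.14 Å; the methyl member, 2.18 Å; the acetyl member, 2.22 Å, and the methylthio member, 2.24 Å, about the same. The oxygen side of the ring closure has C8-O9 measuring 1.93 Å at the transition state of the fluoro member and C8-O9 measuring 1.90 Å at the transition state of the methyl member. The remaining two structures have C8-O9 measuring 1.86 Å at the transition state of the acetyl member and C8-O9 measuring 1.83 Å at the transition state of the methylthio member. And the bond lengths at the transition state?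

Among the four members, in every pair that differs in both, the lower barrier in electronic energy above the separated molecules at ωB97M-V/def2-TZVP//B3LYP-D3(BJ)/def2-SVP in the gas phase goes with the shorter C8-O9 distance at the transition state; in one further pair the barrier differs though that distance does not.

Bond orders and charges come next, and the charges are IAO charges and the bond orders are of Wiberg's kind, in the IAO basis, at B3LYP-D3(BJ)/def2-SVP. On the position of the saddle point along the path, the transition state is central in all four members. C7-C3 has made 42% of its change in bond order at the transition state of the methyl member, and C8-O9 has made 46% of its change in bond order. C8-O9 and C7-C3 are about equally far along at the transition state of the methyl member. C7-C3 has made 42% of its change in bond order at the transition state of the fluoro member, and C8-O9 has made 44% of its change in bond order. C8-O9 and C7-C3 are about equally far along at the transition state of the fluoro member. C7-C3 has made 38% of its change in bond order at the transition state of the methylthio member, and C8-O9 has made 51% of its change in bond order. C7-C3 has made 37% of its change in bond order at the transition state of the acetyl member, and C8-O9 has made 49% of its change in bond order.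

At the carbonyl carbon, in rising order of the charge on C3 at the transition state: the fluoro member, 0.13 e, and the methyl member, 0.13 e, and the methylthio member, 0.13 e, about the same; the acetyl member, 0.18 e. At the diene carbon that bonds to it, in rising order of the charge on C7 at the transition state: the methylthio member, -0.26 e; the acetyl member, -0.22 e; the methyl member, -0.12 e; the fluoro member, 0.14 e. And the charge on C7 at the transition state?

Among the four members, in four of the five pairs that differ in both, the lower barrier in electronic energy above the separated molecules at ωB97M-V/def2-TZVP//B3LYP-D3(BJ)/def2-SVP in the gas phase goes with the more negative charge on C7 at the transition state, in the other one with the more positive.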